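The forecaster could see two drawn molecules, the product, and the list of bonds that change. It could see no energy, no distance and no charge from any calculation. The whole step is `C[C:2](C)=[CH:7]O.N=[C:8]=[O:4]>>[H]/N=[C:8]1/[O:4][C@@H:7](O)[C:2]1(C)C`. As for the names, partner A is `C[C:2](C)=[CH:7]O`, which bears C2 and C7, and partner B is `N=[C:8]=[O:4]`, which bears O4 and C8. Two bonds form, C2-C8 and C7-O4, and the product is a ring of four atoms that holds one oxygen and carries an imine group outside the ring. C2 bears two methyl groups, and C7 bears the hydroxyl group.

What would the two new bonds look like at the saddle point? The forecaster reasoned that the hydroxyl group polarizes the enol toward C2. It thought that C8 should be the site that accepts this electron density. The forecaster expected the carbon-carbon bond to be the more developed of the two at the transition state, and it expected the carbon-oxygen bond to remain long. The hydroxyl group on C7 was thought to steady a positive charge there, so that the second bond could wait at small cost.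

How high would the barrier be? The forecaster argued that the enol and its hydroxyl group should help. It also reasoned that the isocyanate should be a weaker electrophile than a ketene, and that the small ring of the product should already cost something on the way up. From these opposing considerations it guessed a value of middling height.

Where on the path would the saddle point lie? The forecaster pictured one bond partly made and the other scarcely started, and it assumed that the step would release energy. It concluded that the transition state should be central.

Now the geometry. The optimised saddle point has the reacting atoms in a ring of four, with a C2-C8 distance of 1.77 Å at the transition state. The forecast of 2.02 Å for C2-C8 was 0.25 Å too long. At the end of the path this bond settles at a C2-C8 distance of 1.53 Å at the product end of the path.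

The other new bond is the carbon-oxygen one. The same structure has a C7-O4 distance of 2.18 Å at the transition state. On this distance, the forecast of 2.30 Å for C7-O4 was 0.12 Å too long, which counts as a hit.

How far have the bonds come? A word on definitions is needed: the bond orders are of Wiberg's kind, in the IAO basis and the charges are IAO charges, at B3LYP-D3(BJ)/def2-SVP. By that count, C2-C8 has covered 63% of the way to its product bond order at the transition state, and C7-O4 has covered 18% of the way to its product bond order. Across both, the two forming bonds have made 40% of their change in bond order on average. Regarding the place of the saddle point on the path, the blind forecast that the transition state would be central holds: this is a central transition state.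

What moves between the two molecules? In the calculation, partner A has given up 0.42 e of charge at the transition state. On C7 there is a charge of 0.03 e on C7 at the reactant end of the path and a charge of 0.27 e on C7 at the transition state.

The height of the barrier remains. For the convention, energies are given in electronic energy at ωB97M-V/def2-TZVP//B3LYP-D3(BJ)/def2-SVP in the gas phase, unless something else is named, and a barrier is counted from the separated molecules. Splitting the climb into its parts at the level of the geometry, the 15.7 kcal/mol of electronic energy to distort partner A, the 32.7 kcal/mol of electronic energy to distort partner B and the electronic interaction energy of -10.7 kcal/mol between them add up to the barrier of 37.7 kcal/mol in electronic energy above the separated molecules at B3LYP-D3(BJ)/def2-SVP in the gas phase. The refined energy yields a barrier in electronic energy above the separated molecules at ωB97M-V/def2-TZVP//B3LYP-D3(BJ)/def2-SVP in the gas phase that comes to 40.5 kcal/mol. The blind forecast of 22.0 kcal/mol for the barrier in electronic energy above the separated molecules at ωB97M-V/def2-TZVP//B3LYP-D3(BJ)/def2-SVP in the gas phase was 18.5 kcal/mol too low.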